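What sits on the reacting atoms in `[CH:3]#[N+:4][NH-:8].COc1cccc(C[C:7]#[CH:1])c1>>COc1cccc(C[c:7]2[cH:3][n:4][nH:8][cH:1]2)c1`? C3 carries one hydrogen and is triply bonded to N4, which bears the formal plus charge. N8 carries a hydrogen and the formal minus charge. C1 and C7 are the two alkyne carbons: C1 carries a hydrogen, and C7 carries a methylene group that links to a benzene ring with a methoxy group in the meta position.

As drawn, from left to right, this step is a 1,3-dipolar cycloaddition of a nitrile imine to an alkyne.

What has to change? C3-C7 forms, N8-C1 forms, and the product ring holds five atoms.

What might you expect from these structures? The forecaster reasoned that the three-atom partner was very reactive and high in energy, and that it should reach the saddle point with small distortion. One methylene away from the triple bond, the methoxyphenyl group should neither raise nor lower the barrier much. It argued that an alkyne would resist somewhat, and that the nitrogen end would compensate. For the whole step the forecaster expected a negative reaction energy. It reasoned that pi bonds would be exchanged for new sigma bonds, and that an unstable dipole would be consumed as the ring gained stabilisation.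

Now to the energies. The level is ωB97M-V/def2-TZVP//B3LYP-D3(BJ)/def2-SVP in the gas phase, the energies are given in electronic energy and a barrier is counted from the separated molecules, unless something else is named. How high is the saddle point? The calculation returns a barrier that comes to 8.2 kcal/mol above the separated molecules, in electronic energy at ωB97M-V/def2-TZVP//B3LYP-D3(BJ)/def2-SVP in the gas phase. The blind forecast of 12.0 kcal/mol for the barrier in electronic energy above the separated molecules at ωB97M-V/def2-TZVP//B3LYP-D3(BJ)/def2-SVP in the gas phase proved 3.8 kcal/mol too high.

What becomes of that height in other kinds of energy? Zero-point energy comes in with a barrier that comes to 9.4 kcal/mol above the separated molecules, in electronic energy with zero-point energy at ωB97M-V/def2-TZVP//B3LYP-D3(BJ)/def2-SVP in the gas phase. Enthalpy brings a barrier that comes to 8.8 kcal/mol above the separated molecules, in enthalpy at ωB97M-V/def2-TZVP//B3LYP-D3(BJ)/def2-SVP in the gas phase. Free energy then gives a barrier that comes to 21.1 kcal/mol above the separated molecules, in free energy (harmonic, 1 atm) at ωB97M-V/def2-TZVP//B3LYP-D3(BJ)/def2-SVP in the gas phase. Treat the low modes differently and you have a barrier that comes to 21.7 kcal/mol above the separated molecules, in free energy (low modes after Grimme, 1 atm) at ωB97M-V/def2-TZVP//B3LYP-D3(BJ)/def2-SVP in the gas phase.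

And the standard state? A standard state fixes the reference concentration at which each dissolved molecule is counted, and a free energy depends on that choice. Change it and you get a barrier that comes to 19.2 kcal/mol above the separated molecules, in free energy (harmonic, 1 M) at ωB97M-V/def2-TZVP//B3LYP-D3(BJ)/def2-SVP in the gas phase. With the low modes handled the other way, the same change leaves a barrier that comes to 19.8 kcal/mol above the separated molecules, in free energy (low modes after Grimme, 1 M) at ωB97M-V/def2-TZVP//B3LYP-D3(BJ)/def2-SVP in the gas phase.

Now keep the geometries and change the method. One set of structures, the saddle point and the minima on both sides as optimised at B3LYP-D3(BJ)/def2-SVP, gives a barrier in electronic energy above the separated molecules in the gas phase of 5.4 kcal/mol at B3LYP-D3(BJ)/def2-SVP, 4.7 kcal/mol at PBE0-D3(BJ)/def2-SVP, 8.0 kcal/mol at ωB97X-D/def2-SVP and 8.2 kcal/mol at ωB97M-V/def2-TZVP. Compare two of these with the method that made the geometries. With B3LYP-D3(BJ)/def2-SVP as the reference, PBE0-D3(BJ)/def2-SVP//B3LYP-D3(BJ)/def2-SVP moves the barrier, counted from the separated molecules, by no more than 0.7 kcal/mol, in electronic energy in the gas phase: the two values count as about the same. Likewise, with B3LYP-D3(BJ)/def2-SVP as the reference, ωB97X-D/def2-SVP//B3LYP-D3(BJ)/def2-SVP gives a barrier, counted from the separated molecules, that is 2.6 kcal/mol higher, in electronic energy in the gas phase.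

What does a continuum solvent do? Going from the gas phase to a conductor-like polarizable continuum model of acetonitrile at B3LYP-D3(BJ)/def2-SVP, in electronic energy, raises the barrier, counted from the separated molecules, by 3.1 kcal/mol, and going from the gas phase to the SMD (solvation model based on density) continuum model of acetonitrile at B3LYP-D3(BJ)/def2-SVP, in electronic energy, raises the barrier, counted from the separated molecules, by 2.3 kcal/mol. Now the second solvent: going from the gas phase to a conductor-like polarizable continuum model of toluene at B3LYP-D3(BJ)/def2-SVP, in electronic energy, raises the barrier, counted from the separated molecules, by 1.7 kcal/mol, and going from the gas phase to the SMD (solvation model based on density) continuum model of toluene at B3LYP-D3(BJ)/def2-SVP, in electronic energy, moves the barrier, counted from the separated molecules, by 1.0 kcal/mol: the two values count as about the same.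

Where does the step lead? The path shows a -103.7 kcal/mol reaction energy between the minima at the two ends of the path, in electronic energy at ωB97M-V/def2-TZVP//B3LYP-D3(BJ)/def2-SVP in the gas phase. The same path carries a -101.2 kcal/mol reaction energy between the minima at the two ends of the path, in electronic energy at B3LYP-D3(BJ)/def2-SVP in the gas phase. The two sides have a -110.1 kcal/mol reaction energy between the separate, relaxed molecules of the two sides, in electronic energy at ωB97M-V/def2-TZVP//B3LYP-D3(BJ)/def2-SVP in the gas phase. The blind forecast of -75.0 kcal/mol for the reaction energy in electronic energy between the separate, relaxed molecules of the two sides at ωB97M-V/def2-TZVP//B3LYP-D3(BJ)/def2-SVP in the gas phase proved 35.1 kcal/mol too high.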